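`CC(=O)[N-:2]/[N+:4](C)=[N:5]/C(F)(F)F.Cl[C:6]#[CH:1]`

The case turns on a single substituent. In `CC(=O)[N-:2]/[N+:4](C)=[N:5]/C(F)(F)F` an acetyl group sits on N2, a methyl group on N4 and a trifluoromethyl group on N5. The partner is a terminal alkyne with hydrogen on C1 and the varied group on C6: chlorine in the chloro member, `Cl[C:6]#[CH:1]`, and a cyanomethyl group in the cyanomethyl member, `N#CC[C:6]#[CH:1]`. The chloro reaction as drawn is `CC(=O)[N-:2]/[N+:4](C)=[N:5]/C(F)(F)F.Cl[C:6]#[CH:1]>>CC(=O)[N:2]1[N:4](C)[N:5](C(F)(F)F)[C:6](Cl)=[CH:1]1`. Here N5-C6 and N2-C1 form, and a ring of five atoms closes. The varied group therefore stands directly on C6, an atom that gains a bond.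

The forecaster reasoned that the acetyl and trifluoromethyl groups would leave the nitrogen array short of electron density. It expected chlorine to weaken and polarize the triple bond, and it thought that bending C6 toward its final geometry would then cost less. The forecaster expected the cyanomethyl group to withdraw by induction alone through one saturated carbon and to leave the triple bond unsoftened. The forecaster concluded that the chloro member would have the lower barrier, and it guessed a definite gap in that member's favour.

Barriers are counted from the separated molecules; unless something else is named they are given in electronic energy, in the gas phase, at ωB97M-V/def2-TZVP//B3LYP-D3(BJ)/def2-SVP. On the direction of the effect, the blind forecast that the chloro member would have the lower barrier does not hold: the barrier in electronic energy above the separated molecules at ωB97M-V/def2-TZVP//B3LYP-D3(BJ)/def2-SVP in the gas phase for the chloro member, 14.6 kcal/mol, is higher than that for the cyanomethyl member, 12.4 kcal/mol. The blind forecast of 1.5 kcal/mol for the gap by which the chloro member would lie below the other, both barriers taken in electronic energy above the separated molecules at ωB97M-V/def2-TZVP//B3LYP-D3(BJ)/def2-SVP in the gas phase, came out 3.7 kcal/mol too large. In the calculation, the barrier in electronic energy above the separated molecules at ωB97M-V/def2-TZVP//B3LYP-D3(BJ)/def2-SVP in the gas phase of the cyanomethyl member lies 2.2 kcal/mol below that of the chloro member.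

The transition states come next. By bond order is meant the Wiberg bond order in the IAO basis, by charge the IAO charge, at B3LYP-D3(BJ)/def2-SVP. The substituent stands on C6, and the bond to ask about is N5-C6, with N2-C1 beside it. In the chloro member, N5-C6 at the transition state of the chloro member, 2.28 Å, is longer than N2-C1, 2.11 Å. The cyanomethyl member has its own pair of distances: N5-C6 at the transition state of the cyanomethyl member, 2.27 Å, is longer than N2-C1, 2.09 Å. The two members are about the same in the N5-C6 distance, the N2-C1 distance, the charge on N5 and the charge on N2, all at the transition state. For the chloro member taken alone, N2-C1 and N5-C6 are about equally far along at the transition state of the chloro member. Along the path, the transition state is early in both members.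

Attention then turns to the two alkyne carbons. At the carbon that carries the varied group, the charge on C6 at the transition state of the chloro member, -0.10 e, is more negative than that at the transition state of the cyanomethyl member, -0.01 e. At the terminal carbon, the charge on C1 at the transition state of the chloro member, -0.20 e, is more negative than that at the transition state of the cyanomethyl member, -0.17 e.

The products are `CC(=O)[N:2]1[CH:1]=[C:6](Cl)[N:5](C(F)(F)F)[N:4]1C` and `CC(=O)[N:2]1[CH:1]=[C:6](CC#N)[N:5](C(F)(F)F)[N:4]1C`, each with the varied group on the ring carbon C6. Across the whole step, the reaction energy in electronic energy between the separate, relaxed molecules of the two sides at ωB97M-V/def2-TZVP//B3LYP-D3(BJ)/def2-SVP in the gas phase for the cyanomethyl member, -72.4 kcal/mol, is lower than that for the chloro member, -69.4 kcal/mol. For a second reading of the two barriers, the barrier in electronic energy above the separated molecules at B3LYP-D3(BJ)/def2-SVP in the gas phase for the cyanomethyl member, 5.0 kcal/mol, is lower than that for the chloro member, 8.2 kcal/mol.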